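`CN(C)C(=O)[C:8]#[C:5][CH2:3][O:6][CH:2]=[CH2:1]`

Six atoms make up the ring at the saddle point of this step, C1, C2, O6, C3, C5 and C8, and every bond that changes lies in it: `CN(C)C(=O)[C:8]#[C:5][CH2:3][O:6][CH:2]=[CH2:1]>>CN(C)C(=O)[C:8]([CH2:1][CH:2]=[O:6])=[C:5]=[CH2:3]`. As drawn, from left to right, this step is a propargyl Claisen-type [3,3]-sigmatropic rearrangement to an allene.

Reactant, atom by atom. C1 is the terminal methylene of a vinyl group, and C2 is the inner vinyl carbon, a methine that carries O6. O6 is the ether oxygen, with C2 on one side and the methylene carbon C3 on the other. C3 is attached to the alkyne carbon C5, and C5 is triply bonded to C8. C8 carries the carbonyl carbon of the dimethylamide group, and that attachment is a single bond on both sides of the arrow. The amide nitrogen, its two methyl groups and the carbonyl oxygen carry no labels in this step.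

One bond forms and one breaks. C1-C8 forms, joining the two ends of the six-atom chain, and O6-C3 breaks, which cuts the ether linkage. The other four bonds change order. C2-O6 rises to a double bond, giving an aldehyde group in which C2 keeps its hydrogen. C1-C2 drops to a single bond, and C1, still a methylene, now links the aldehyde carbon to C8. C3-C5 rises to a double bond and C5-C8 drops from a triple to a double bond, so the alkyne is lost and C5 is the central carbon of an allene. C3 is the terminal methylene of that allene, and C8 at its other end bears the new side chain and the dimethylamide group.

Counted from the reactant at its lowest located minimum; in this class one molecule passes through the saddle point; all at B3LYP-D3(BJ)/def2-SVP in the gas phase, the geometries and harmonic frequencies too. Zero-point energy is what a molecule's vibrations keep at absolute zero; a barrier takes in its change from starting point to saddle point. The barrier goes from 29.0 kcal/mol in electronic energy to 27.1 kcal/mol with zero-point energy: by -1.9 kcal/mol. 177 reactions of the class are counted: their median correction is -1.8 kcal/mol, and four of five run from -2.0 kcal/mol to -1.1 kcal/mol. Taking 1.8 kcal/mol off the electronic barrier of each of these reactions gave the one with zero-point energy to within 0.7 kcal/mol in at least four cases in five: the margin to keep. What the median correction gives here, 27.2 kcal/mol, misses the computed 27.1 kcal/mol by 0.1 kcal/mol: inside the margin.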